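How far along its path does the saddle point of this reaction lie, and where does that place it among the steps of its class?

At the reactant end of the path, before any bond has started to change, two separate molecules are present, and the whole change reads `C[c:1]1[cH:8][cH:3]c(=O)o[cH:2]1.CN(C)C(=O)[C:6]#[CH:9]>>CN(C)C(=O)[C:6]1=[CH:9][C@@H:3]2C(=O)O[C@H:2]1[C:1](C)=[CH:8]2`. As drawn, from left to right, this step is a Diels-Alder reaction of a 2-pyrone with an alkyne.

The ring partner, `Cc1ccc(=O)oc1`, is a six-membered ring of five carbons and one oxygen, with a carbonyl group on one of the carbons next to that oxygen. The other partner, `C#CC(=O)N(C)C`, is a terminal alkyne that carries a dimethylamide group at its inner carbon.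

Going round the ring from the carbonyl carbon, one meets C3, C8, C1, C2 and then the ring oxygen. C3 bears a hydrogen and is bonded to the carbonyl carbon. C8 bears a hydrogen. C1 bears the methyl group. C2 bears a hydrogen and is bonded to the ring oxygen. In the drawn pyrone, C3-C8 and C1-C2 are the two carbon-carbon double bonds. On the alkyne, C6 bears the dimethylamide group through its carbonyl carbon, and C9 bears the terminal hydrogen.

Two bonds form. The new bond C3-C9 joins the ring carbon next to the carbonyl carbon to the hydrogen-bearing end of the alkyne. The new bond C2-C6 joins the ring carbon on the oxygen to the alkyne carbon with the dimethylamide group, and the methyl-bearing C1 is a direct neighbour of C2.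

Four further bonds change order. C3-C8 drops to a single bond, C1-C2 drops to a single bond, and C8-C1 rises to a double bond. C9-C6, the triple bond of the alkyne, stands as a double bond in the product. The carbonyl carbon and the ring oxygen stay linked to each other.

The product is `C[C:1]1=[CH:8][C@@H:3]2[CH:9]=[C:6](C(=O)N(C)C)[C@H:2]1OC2=O`. Three bridges of two atoms each now join C3 and C2: C8 and C1, C9 and C6, and the carbonyl carbon with the ring oxygen. The methyl group remains on C1, and the dimethylamide group remains on C6. All six of these bond changes belong to the same step.

A bond's progress is the share made of its change in Wiberg bond order from end to end of the path; the energies, electronic, in the gas phase, at B3LYP-D3(BJ)/def2-SVP, count from the complex of the two partners. This step's barrier is 25.1 kcal/mol and its reaction energy -29.7 kcal/mol. The saddle point in numbers: C3-C9 2.19 Å (bond order 0.35) and C2-C6 2.23 Å (bond order 0.31). At the saddle point the two forming bonds have come 34% of their way on the mean; its class, 157 steps computed alike, has a median of 33%, with eight of ten from 31% to 35%: this step lies at the upper edge of that span, within a point of its end. Up to a reaction energy of -31.9 kcal/mol, their median, these steps make up the more downhill half, with saddle points at a median of 32%; the other half at 34%: in this class the bonds have come less far at the saddle points of the more downhill steps; this step is of the less downhill half. Three classes, computed alike and ordered by their median reaction energies, each with that median and, behind it, the median of how far the bonds have come at its saddle points: a 1,5-electrocyclisation of a C-vinyl nitrile ylide, 66 steps: -42.9 kcal/mol, 25%; this step's class, 157 steps: -31.9 kcal/mol, 33%; a [2+2] cycloreversion of a beta-lactone to a ketene and a carbonyl compound, 167 steps: +25.3 kcal/mol, 62%. In this step's class the bonds have come within 2 points of the class's median in eight of ten or more of the steps: so much to allow for on a next step of the class; less far the more downhill that next step is.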